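Which bonds have to be made and which broken, atom label by atom label? You read that off the step as drawn: `COC[NH2+:8][BH3-:4].CC/[CH:1]=[N:2]/C>>COC[NH:8][BH2:4].CC[CH2:1][NH:2]C`. The step drawn here, read from left to right, is a transfer of two hydrogens from an amine borane to an imine. Two bonds form, H8-N2 and H4-C1, and two break, H8-N8 and B4-H4. H8 passes from N8 to N2, and H4 passes from B4 to C1.

What do you have on the left? The amine borane has a methoxymethyl group on N8, which also bears H8 and one further hydrogen, while B4 bears H4 and two further hydrogens. As drawn, N8 carries a formal positive charge and B4 a formal negative charge. Beside it stands the imine: C1 bears an ethyl group and one hydrogen, N2 bears a methyl group, and C1-N2 is drawn double.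

And on the right? C1-N2 drops to a single bond. You now have an amine whose N2 bears a propyl group, a methyl group and the former H8, with H4 and one further hydrogen on C1. The other product is an aminoborane: N8 bears the methoxymethyl group and one hydrogen, B4 bears two hydrogens, and neither atom carries a formal charge.

The two levels differ in how the energy is computed, not in the structures: the geometries are those of B3LYP-D3(BJ)/def2-SVP; a reaction energy is the difference between the separate, relaxed molecules of the two sides; all energies are electronic energies in the gas phase. For this step the calculation gives a reaction energy of -26.9 kcal/mol at M06-2X/def2-TZVP and of -25.8 kcal/mol at ωB97M-V/def2-TZVP: the reaction energy shifts by +1.1 kcal/mol. Within the class, over 127 counted steps, the shift has its median at +1.2 kcal/mol; +0.8 kcal/mol to +1.6 kcal/mol holds eight of ten; this step is among those counted and lies inside that span. Given a further step of the class, add 1.2 kcal/mol to its reaction energy at M06-2X/def2-TZVP to estimate the one at ωB97M-V/def2-TZVP, allowing 0.4 kcal/mol (how far that span reaches from its median); that margin is on the change of level alone. Applied to this step, the rule turns -26.9 kcal/mol into -25.7 kcal/mol (plus 1.2 kcal/mol), against -25.8 kcal/mol at ωB97M-V/def2-TZVP, a gap of 0.1 kcal/mol, inside the margin.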